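On the left of `C[C:9]#[N+:1][N-:4][C:5](c1ccc(F)cc1)=[CH2:6]>>C[C:9]1=[N:1][N:4]=[C:5](c2ccc(F)cc2)[CH2:6]1`, a methyl group sits on C9, a para-fluorophenyl group sits on C5, and C6 is a methylene end with two hydrogens. The step drawn here, read from left to right, is a 1,5-electrocyclisation of an N-vinyl nitrile imine.

What is the molecule on the left? The left side, `[CH2:6]=[C:5]([N-:4][N+:1]#[C:9]C)c1ccc(F)cc1`, is an open chain. C9 is triply bonded to N1, which carries the formal positive charge. N4, next to it, carries the formal negative charge and is singly bonded to C5, and C5 is doubly bonded to C6.

What is the molecule on the right? The right side, `C[C:9]1=[N:1][N:4]=[C:5](c2ccc(F)cc2)[CH2:6]1`, is a five-membered ring of three carbons and two nitrogens, and it has no formal charges. The ring runs from C9 through N1, N4, C5 and C6 back to C9. C6 is the one ring atom with hydrogens, and it stands between C5 and C9.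

Which bonds are new, and which are gone? The one new bond is C9-C6, which closes the ring. No bond breaks.

Which bonds change their drawn order? C9-N1 goes from a triple bond to a double bond. C5-C6 drops to a single bond. N4-C5 rises to a double bond.

The comparison is of electronic energies in the gas phase; both levels are run on one set of geometries, from B3LYP-D3(BJ)/def2-SVP; each reaction energy is taken between the reactant and the product, each at its lowest located minimum. This step's reaction energy reads -41.7 kcal/mol at B3LYP-D3(BJ)/def2-SVP and -52.1 kcal/mol at ωB97M-V/def2-TZVP; that is a shift of -10.4 kcal/mol. For this class (133 counted steps), the median shift is -11.2 kcal/mol, with eight of ten between -12.4 kcal/mol and -10.3 kcal/mol; this step is among those counted and lies inside that span. As to a further step of the class, take 11.2 kcal/mol off its reaction energy at B3LYP-D3(BJ)/def2-SVP to estimate the one at ωB97M-V/def2-TZVP, with a margin of 1.2 kcal/mol, as far as that span reaches from the median; what the margin covers is the shift's spread among the counted steps, not the error of either level. For this step the rule yields -41.7 kcal/mol less 11.2 kcal/mol, that is -52.9 kcal/mol, against -52.1 kcal/mol at ωB97M-V/def2-TZVP, 0.8 kcal/mol away, inside the margin.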